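Which bonds change in `C[O:7][C@@:1]1(COC(F)(F)F)[N:2]=[N:8]1>>C[O:7][C:1]COC(F)(F)F.[N:2]#[N:8]`, and what barrier does this step have in two kinds of calculation?

The step drawn here, read from left to right, is a loss of dinitrogen from a diazirine to a carbene.

C1-N2 and C1-N8 break, and N2-N8 rises to a triple bond. O7-C1 is drawn as a single bond on both sides of the arrow. The reactant holds a three-membered ring of one carbon and two nitrogen atoms, with one double bond in it. Its atoms are C1, N2 and N8, and the double bond is N2-N8. C1 carries four bonds to non-hydrogen atoms: N2, N8, O7 and an unlabelled methylene carbon. O7 is the oxygen of a methoxy group, with a methyl group as its other neighbour. The methylene carbon leads on to an unlabelled ether oxygen, and that oxygen carries a trifluoromethyl group, whose carbon bears three fluorine atoms. N2 and N8 carry no substituent: each is bonded to C1 and to the other nitrogen, and to nothing else. No hydrogen is attached to C1, N2 or N8. The molecule is neutral, with no formal charge drawn on any atom. The two nitrogens leave as one neutral diatomic molecule, with N2-N8 as its one bond. What stays behind is C1 with two bonds, to O7 and the methylene carbon, and the two product molecules share no atom.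

Both barriers are electronic energies in the gas phase, counted from the reactant at its lowest located minimum, on geometries from B3LYP-D3(BJ)/def2-SVP. From M06-2X/def2-TZVP to ωB97M-V/def2-TZVP this step's barrier goes from 28.5 kcal/mol to 26.4 kcal/mol: by -2.1 kcal/mol. That move has a median of -2.1 kcal/mol in its class (53 steps computed alike) and runs from -2.4 kcal/mol to -1.8 kcal/mol in eight of ten: this step lies inside that span. The barrier at M06-2X/def2-TZVP with the class's median added came within 0.3 kcal/mol of the barrier at ωB97M-V/def2-TZVP in eight of ten or more of these steps: allow for as much on a next step of the class. For this step too the sum came within the allowance: 26.4 kcal/mol, 0.0 kcal/mol from its barrier at ωB97M-V/def2-TZVP; without the median added the miss is 2.1 kcal/mol; this step is one of the 53 steps counted.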